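The question is how the reaction `C/[N+:3]([CH2-:8])=[CH:2]/[C:9](C)=[O:7].FC(F)(F)[C:4]#[CH:1]>>C[N:3]1[CH2:8][C:4](C(F)(F)F)=[CH:1][C@@H:2]1[C:9](C)=[O:7]` runs along its path from the two reactants to the ring.

At the reactant end stand two separate molecules, `[CH2-:8]/[N+:3](C)=[CH:2]\[C:9](C)=[O:7]` and `[CH:1]#[C:4]C(F)(F)F`. The step drawn here, read from left to right, is a 1,3-dipolar cycloaddition of an azomethine ylide to an alkyne. In the azomethine ylide, C8 is a methylene end with a formal negative charge. It is bound to N3, which holds a formal positive charge and a methyl group and is double-bonded to C2. C2 carries one hydrogen and the acetyl group, made up of C9, O7 and a methyl group. In the alkyne, C4 carries the trifluoromethyl group, C1 carries one hydrogen, and a triple bond joins the two.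

The drawn product holds a five-membered ring. Its members are N3, C8, C4, C1 and C2. Two bonds form: C2-C1 and C8-C4. C8 meets C4, the carbon with the trifluoromethyl group, and C2 meets C1, the carbon with the hydrogen. C1-C4 is drawn triple on the left and double on the right, and C2-N3 goes from double to single. The methyl group stays on N3, the trifluoromethyl group stays on C4, and the acetyl group stays on C2, which is a stereocentre in the ring.

The answer has to state where on the path the transition state lies, how high the barrier is, and how far the two forming bonds have come there. The setting, unless another is named: electronic energy, B3LYP-D3(BJ)/def2-SVP, the gas phase; a barrier is measured from the complex of the two partners. By bond order is meant the Wiberg bond order in the IAO basis.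

For the atom pairs C2, C1 and C8, C4, the point at 25% of the stretch of the path in which the bonds change has an electronic energy at B3LYP-D3(BJ)/def2-SVP in the gas phase of 6.3 kcal/mol above the complex of the two partners, with 2.62 Å for C2-C1 (bond order 0.13), 2.52 Å for C8-C4 (0.14).

Where does the transition state lie? The transition state lies at 33% of the stretch of the path in which the bonds change.

How high is the barrier there? The calculation gives a 6.7 kcal/mol barrier in electronic energy above the complex of the two partners at B3LYP-D3(BJ)/def2-SVP in the gas phase. Beside it stands a 7.5 kcal/mol barrier in electronic energy above the complex of the two partners at ωB97M-V/def2-TZVP//B3LYP-D3(BJ)/def2-SVP in the gas phase.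

How far have the two forming bonds come there? The two forming bonds have made 21% of their change in bond order at the transition state, on average: by that measure (under 40% early, over 60% late) it is early; where it lies on the way, in per cent of the stretch, is another measure. The path has a single stage.

Now C2-C1 and C8-C4 once more: the point at 76% of the stretch of the path in which the bonds change has an electronic energy at B3LYP-D3(BJ)/def2-SVP in the gas phase of 22.0 kcal/mol below the complex of the two partners, with 2.04 Å for C2-C1 (bond order 0.67), 1.70 Å for C8-C4 (0.86).

The path goes on beyond the point at 76% of that stretch: the energy there is still 38.8 kcal/mol above the minimum at the product end of the path. The calculation finds a reaction energy in electronic energy between the minima at the two ends of the path at B3LYP-D3(BJ)/def2-SVP in the gas phase that comes to -60.8 kcal/mol.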